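`FC(F)(F)c1ccc([N:3]=[N+:2]=[N-:7])cc1.COC[C:9]#[CH:1]`

Two bonds have to be made: N3-C1 forms and N7-C9 forms. Nothing is cut outright. The partners are the aryl azide `FC(F)(F)c1ccc([N:3]=[N+:2]=[N-:7])cc1` and the terminal alkyne `COC[C:9]#[CH:1]`, and what they give is the triazole `COC[c:9]1[n:7][n:2][n:3](-c2ccc(C(F)(F)F)cc2)[cH:1]1`.

What do the drawn structures say about the atoms involved? N3 is the azide nitrogen that carries the aryl ring, and that ring bears a trifluoromethyl group opposite the azide. N2 is the middle nitrogen, drawn with a positive formal charge, and N7 is the end nitrogen, drawn with a negative one. In the alkyne, C1 is the end carbon with its hydrogen, and C9 is the inner carbon that holds the methoxymethyl group. The product ring has five members, namely N3, N2, N7, C9 and C1. The aryl group stays on N3 and the methoxymethyl group stays on C9.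

Three things are open. Where on the path does the transition state lie? How do the two new bonds stand relative to each other there? And how high is the barrier?

Some conventions are needed to follow the path. On the bonding side, the bond orders are of Wiberg's kind, in the IAO basis and the charges are IAO charges. On the energy side, what follows is electronic energy at B3LYP-D3(BJ)/def2-SVP in the gas phase wherever nothing else is named, with each barrier counted from the complex of the two partners.

Does the bond change come in separate episodes? In the calculation, along the path the bonds change in one stage.

Where is the top of the path? According to the computed profile, the transition state lies at 32% of the stretch of the path in which the bonds change. The things to look at in the molecule there are the two gaps between the azide ends and the alkyne carbons, and how much bonding already spans them: 32% into the stretch of the path in which the bonds change, the electronic energy at B3LYP-D3(BJ)/def2-SVP in the gas phase stands at 22.5 kcal/mol above the complex of the two partners; N3-C1 is 2.23 Å long (bond order 0.26), N7-C9 is 2.13 Å long (0.31).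

How is that place to be judged, and which of the two contacts has come further? As the bond orders have it, judged by how far the bond changes have come, the transition state is early, and N7-C9 and N3-C1 are about equally far along at the transition state.

What does the ring look like beyond the top? The same two distances are worth reading again at a point closer to the product end, along with the energy relative to the starting complex: 73% into the stretch of the path in which the bonds change, the electronic energy at B3LYP-D3(BJ)/def2-SVP in the gas phase stands at 7.0 kcal/mol below the complex of the two partners; N3-C1 is 1.81 Å long (bond order 0.83), N7-C9 is 1.57 Å long (0.99).

How high, finally, is the barrier? On the level of the geometry the calculation gives a barrier in electronic energy above the complex of the two partners at B3LYP-D3(BJ)/def2-SVP in the gas phase that comes to 22.5 kcal/mol. A single-point energy on the same geometries yields a barrier in electronic energy above the complex of the two partners at ωB97M-V/def2-TZVP//B3LYP-D3(BJ)/def2-SVP in the gas phase that comes to 25.7 kcal/mol.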